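Before any number, I look at what sits where in the drawn structures. The azide `C[Si](C)(C)[N:7]=[N+:2]=[N-:8]` carries a trimethylsilyl group on N7, has N2 in the middle of the chain, and ends in the bare nitrogen N8. The alkyne `[CH:4]#[C:1]CC` carries an ethyl group on C1 and a hydrogen on C4. Each partner has two unlike ends, and that gives two ways of putting them together, with two new bonds forming in each case.

On the path with the substituted carbon at terminal nitrogen, N7-C4 forms and N8-C1 forms. The product is the five-membered ring `CC[c:1]1[cH:4][n:7]([Si](C)(C)C)[n:2][n:8]1`, where C4, carrying its hydrogen, stands between the silyl nitrogen and the ethyl carbon. On the path with the substituted carbon at substituted nitrogen, N7-C1 forms and N8-C4 forms. This gives the five-membered ring `CCc1cnnn1[Si](C)(C)C`, where the silyl nitrogen and the ethyl carbon are direct neighbours.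

From the structures alone, a forecaster made a case for one of these. The forecaster thought that the electronic difference between the paths would be small, with a slight pull toward pairing N8 with C4. It reasoned that this pairing would put the ethyl group and the trimethylsilyl group on neighbouring ring atoms. The ethyl chain would then push into the three methyl groups on silicon as N7-C1 shortened. The other pairing should keep the two groups apart across the ring. The forecaster judged that this repulsion would outweigh the small electronic pull. The forecaster expected that the path with the substituted carbon at terminal nitrogen would have the lower barrier.

For the energies, the level is ωB97M-V/def2-TZVP//B3LYP-D3(BJ)/def2-SVP in the gas phase and the energies are given in electronic energy, unless something else is named; a barrier is counted from the separated molecules. The blind forecast that the substituted carbon at terminal nitrogen path would have the lower barrier does not hold: the barrier in electronic energy above the separated molecules at ωB97M-V/def2-TZVP//B3LYP-D3(BJ)/def2-SVP in the gas phase on the substituted carbon at substituted nitrogen path, 22.8 kcal/mol, and that on the substituted carbon at terminal nitrogen path, 22.6 kcal/mol, are about the same.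

Next come the two transition states, where the reacting atoms form a ring of five in each path. Bond orders are Wiberg bond orders in the IAO basis, at B3LYP-D3(BJ)/def2-SVP. The orders of N7-N2, N2-N8 and C1-C4 go down on both paths, and the two new bonds are the ones I follow.

I start with the path with the substituted carbon at terminal nitrogen. N7-C4 has covered 24% of the way to its product bond order at the transition state of the substituted carbon at terminal nitrogen path, and N8-C1 has covered 23% of the way to its product bond order. Setting this pair of bonds against each other, at the transition state of the substituted carbon at terminal nitrogen path, N7-C4 and N8-C1 are about equally far along. The calculation assigns this structure a synchronicity of 0.98 at the transition state of the substituted carbon at terminal nitrogen path.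

Now the path with the substituted carbon at substituted nitrogen, the one with the silyl nitrogen bonding to the ethyl carbon. N7-C1 has covered 23% of the way to its product bond order at the transition state of the substituted carbon at substituted nitrogen path, and N8-C4 has covered 26% of the way to its product bond order. For this pair of bonds, N8-C4 and N7-C1 are about equally far along at the transition state of the substituted carbon at substituted nitrogen path. This saddle point comes with a synchronicity of 0.93 at the transition state of the substituted carbon at substituted nitrogen path.

Back to the two barriers. The barrier in electronic energy above the separated molecules at ωB97M-V/def2-TZVP//B3LYP-D3(BJ)/def2-SVP in the gas phase of the substituted carbon at terminal nitrogen path and that of the substituted carbon at substituted nitrogen path lie 0.2 kcal/mol apart, which counts as about the same. The substituted carbon at terminal nitrogen path and the substituted carbon at substituted nitrogen path lie too close to name a winner.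

Setting the two structures side by side, the mean share of their change in bond order that the two forming bonds have made at the transition state of the substituted carbon at substituted nitrogen path, 24%, and that at the transition state of the substituted carbon at terminal nitrogen path, 24%, are about the same. As for the place of the saddle point along the way, the transition state is early in both paths.

Beyond the transition states, the two rings close. The ring from the path with the substituted carbon at terminal nitrogen comes with a reaction energy on the substituted carbon at terminal nitrogen path of -66.9 kcal/mol in electronic energy between the separate, relaxed molecules of the two sides at ωB97M-V/def2-TZVP//B3LYP-D3(BJ)/def2-SVP in the gas phase. Its rival comes with a reaction energy on the substituted carbon at substituted nitrogen path of -65.9 kcal/mol in electronic energy between the separate, relaxed molecules of the two sides at ωB97M-V/def2-TZVP//B3LYP-D3(BJ)/def2-SVP in the gas phase.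

One more look at the barriers, now at the level used for the geometries: the barrier in electronic energy above the separated molecules at B3LYP-D3(BJ)/def2-SVP in the gas phase on the substituted carbon at substituted nitrogen path, 17.3 kcal/mol, and that on the substituted carbon at terminal nitrogen path, 17.2 kcal/mol, are about the same.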